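Bonds are made and broken in a single step between a ketone and an iridium complex: `Clc1ccc(Oc2cncc3sc([C:3](C4CC4)=[O:5])cc23)cc1.[IrH+:6]<-1<-2<-3<-45(<-[c]6([c-]1(C)[c]2([c]3(C)[c]46C)C)C)<-[NH:7](CC[O:4]5)C>>Clc1ccc(Oc2cncc3sc([C@@H:3](C4CC4)[OH:5])cc23)cc1.[Ir+:6]1<-2<-3<-4<-5([N:7](CC[O:4]1)C)<-[c]1([c]2([c]5(C)[c-]3(C)[c]41C)C)C`. In the drawing C3-H6 and O5-H7 form, and Ir6-H6 and N7-H7 break. What happens here is the reduction of a carbonyl group by an iridium hydride and the amine bound beside it. The carbonyl carbon C3 carries a cyclopropyl ring and a thiophene ring, which is fused to a pyridine ring bearing a chlorophenoxy group. Both geometries and energies are those of OrbMol v2, which is a neural network potential. In the complex, hydrogen H6 is bonded to Ir6 and hydrogen H7 to N7. At the start Ir6 holds pentamethylcyclopentadienyl and an amino alkoxide. Nitrogen N7 also holds a methyl group, and an ethylene chain joins it to O4, giving a ring that contains Ir6, N7 and O4. Arrows in the drawing mark ligand atoms that lend electrons to the metal, and arrows from neighbouring carbons stand for one side-on hold. What charge does the complex carry? The charges drawn on the metal and on its ring cancel, and the complex is neutral. How do the partners lie in the drawing? At the start and at the end the two molecules form a single complex. How far has each hydrogen travelled at the transition state? At the transition state the hydride lies nearer to carbon than to the metal but still bridges both, and the proton is on the move. Ir6-H6 goes from 1.60 Å at the start to 1.95 Å in the transition structure; C3-H6 is 1.22 Å in the transition state and 1.10 Å at the end. The angle Ir6-H6-C3 is 154° at the transition state. At the start N7-H7 is 1.02 Å, at the saddle point 1.10 Å, and at the end O5-H7 reads 0.99 Å. No length is given for O5-H7 at the saddle, where the method is less certain. The angle N7-H7-O5 is 169° at the saddle point. What happens to the heavy atoms around these hydrogens? At the saddle point O5-C3 measures 1.32 Å; it is 1.22 Å at the start and 1.41 Å at the end. Ir6-N7 reads 2.12 Å at the saddle point, against 2.17 Å at the start and 1.97 Å at the end, and Ir6-O4 is 2.06 Å at the start, 2.00 Å at the transition state and 1.96 Å at the end. In the final drawing C3 bears the hydroxyl group of an alcohol, and the iridium complex keeps its ring through N7 and O4. OrbMol v2 aims to copy ωB97M-V/def2-TZVPD; a small network taught at that level on like steps corrected the electronic energies. Electronic energies include no zero-point energy, and a hydrogen moves in this step. Values are gas-phase electronic energy, measured from the first minimum. The step takes a climb of 14.6 kcal/mol to the saddle point. Just one starting conformer and arrangement of the partners was followed. The end minus the start is 0.5 kcal/mol, too little to call one the lower.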